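Which bonds change in the step `[CH:7]#[N+:1][O-:5].COC(=O)[C:8]#[C:3]C(F)(F)F>>COC(=O)[c:8]1[cH:7][n:1][o:5][c:3]1C(F)(F)F`, and how high is its barrier?

The nitrile oxide is a chain of three atoms, C7, N1 and O5: C7 carries one hydrogen and is joined to N1 by a triple bond, N1 bears the formal positive charge, and O5 at the other end bears the formal negative charge. The alkyne has two carbons joined by a triple bond, and its two ends differ: C8 bears the methyl ester group through the carbonyl carbon, and C3 bears the trifluoromethyl group. The nitrile oxide ends in C7 and O5, the alkyne ends in C8 and C3, so two orientations can be drawn. The product shows the one taken in this step: C7 is joined to C8, and O5 is joined to C3.

Two bonds form, then: C7-C8 forms and O5-C3 forms in the same step. The product is an isoxazole, a five-membered ring with oxygen and nitrogen side by side. Around that ring run O5, N1, C7, C8 and C3. The trifluoromethyl group stands on C3 next to O5, the ester group stands on C8 next to C7, and the hydrogen stays on C7. Written with localised double bonds, the ring shows what becomes of the old triple bonds: C7-N1 drops to a double bond, and C8-C3 drops to a double bond. N1-O5 is drawn single on both sides, and the product carries neither formal charge. At the transition state the reacting atoms form a ring of five atoms.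

How high does that saddle point stand?

Energies are electronic, at B3LYP-D3(BJ)/def2-SVP; the barrier is counted from the complex of the two partners; each number in a solvent rests on single points at the gas-phase geometries and is set against the gas phase; 0.5 kcal/mol or less counts as about the same. The calculation gives a barrier of 14.0 kcal/mol in the gas phase for this step. With the conductor-like model, acetonitrile raises the barrier by 0.6 kcal/mol; toluene raises it by 0.3 kcal/mol: the second counts as about the same as in the gas phase. With SMD, acetonitrile leaves the barrier unchanged to the tenth of a kcal/mol; toluene raises it by 0.2 kcal/mol: both count as about the same as in the gas phase. The two continuum models part most for acetonitrile: SMD gives a barrier 0.6 kcal/mol lower than the conductor-like model. The charges are IAO charges. C7, N1 and O5 are the carbon, nitrogen and oxygen of the nitrile oxide, and C8 and C3 are the two alkyne carbons; at these atoms C7-C8 and O5-C3 form, C7-N1 and C8-C3 drop to double bonds, and N1-O5 is drawn single on both sides. Signs aside, the labelled atoms bear 0.16 e less charge at the transition state than at the reactant end of the path. Take 100 steps computed alike whose labelled atoms bear over 0.10 e less charge, signs aside, at the transition state: acetonitrile in the conductor-like model lowers the barrier in 31 of them, leaves it about the same in 36 and raises it in 33; this step is among the 33 with the higher barrier; in SMD acetonitrile leaves this step's barrier about the same.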